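`CC=C=C[CH:4]([OH:3])[C:7](=O)O`

Which of the bonds C4-H4, C4-C7, C4-O3 and C7-H4 have to be made or broken in `CC=C=C[CH:4]([OH:3])[C:7](=O)O>>[H]/[O+:3]=[C-:4]\C=C=CC.O=[CH:7]O`? A class means here the same pattern of bonds that form, break or change their order, between the same elements; its members are steps of two public data sets, computed anew.

What is the reactant? It is an unbranched chain of six carbon atoms. One end is a methyl group. The other end is the carboxylic acid carbon C7, with its carbonyl oxygen and its hydroxy group. Next to C7 stands C4, which bears H4 and the hydroxy oxygen O3. The fourth bond of C4 goes to an end carbon of an allene unit, and the other end of that unit carries the methyl group.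

What has to change at C4? Three of its bonds are involved: C4-H4 breaks, C4-C7 breaks, and C4-O3 rises to a double bond. The bond from C4 to the allene unit is drawn unchanged.

Where does H4 go? It stays in the reacting core and passes to C7: C7-H4 forms in the same step. At the saddle point, C4, H4 and C7 form a three-membered ring, and C4-O3 lies outside it.

What is new in the products? The step gives two molecules. One is formic acid, `O=[CH:7]O`, in which C7 now bears the former H4 in place of C4. The other is `[H]/[O+:3]=[C-:4]\C=C=CC`, in which C4 has two neighbours, O3 and the allene unit, and carries a formal negative charge. O3 carries a formal positive charge and keeps its own hydrogen.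

Counted from the minimum at the reactant end of the path: electronic energies, gas phase, geometries from B3LYP-D3(BJ)/def2-SVP throughout. This step's barrier is 90.4 kcal/mol at M06-2X/def2-TZVP and 89.3 kcal/mol at ωB97M-V/def2-TZVP: it moves by -1.1 kcal/mol. That move has a median of -0.8 kcal/mol in its class (223 steps computed alike) and runs from -2.2 kcal/mol to -0.2 kcal/mol in eight of ten: this step lies inside that span. In eight of ten or more of these steps the class's median, added to the barrier at M06-2X/def2-TZVP, gave the barrier at ωB97M-V/def2-TZVP to within 1.4 kcal/mol: on a next step of the class computed alike allow for that much. For this step the sum is 89.6 kcal/mol and the barrier at ωB97M-V/def2-TZVP 89.3 kcal/mol: 0.3 kcal/mol apart, within the allowance; with nothing added the two barriers lie 1.1 kcal/mol apart; this step is itself among the 223 steps counted.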